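`COC(=O)[C:6](C#N)=[N+:5]=[N-:8].CS(=O)(=O)[C:4]#[N:1]`

I begin with the ring. Five reacting atoms build it: C6, N5, N8, N1 and C4. I write the step out with its labels: `COC(=O)[C:6](C#N)=[N+:5]=[N-:8].CS(=O)(=O)[C:4]#[N:1]>>COC(=O)[C@@:6]1(C#N)[N:5]=[N:8][N:1]=[C:4]1S(C)(=O)=O`. The step drawn here, read from left to right, is a 1,3-dipolar cycloaddition of a diazo compound to a cyano group.

I take the diazo compound. C6 is the diazo carbon. It carries an ester group and a cyano group, and it bears no hydrogen. N5 is bonded to C6 and holds the positive formal charge. N8 is the terminal nitrogen and holds the negative formal charge. Now the other molecule. C4 and N1 are joined by a triple bond. C4 also carries the sulfur of a methylsulfonyl group. N1 has no other neighbour.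

Next I compare the two sides of the drawing. C6 ends up bonded to C4. N8 ends up bonded to N1. That makes two new bonds, C6-C4 and N8-N1. No bond breaks in the drawing. C6-N5 drops to a single bond. C4-N1 is a triple bond in the reactant as drawn and a double bond in the ring. C6 ends with four neighbours: the ester carbon, the cyano carbon, N5 and C4. The sulfonyl group stays on C4. That settles the connections.

Now I walk the path, and I fix my terms for it. What follows is electronic energy at B3LYP-D3(BJ)/def2-SVP in the gas phase, with each barrier counted from the complex of the two partners, wherever nothing else is named. Bond orders are Wiberg bond orders in the IAO basis.

I watch C6 and C4, and I watch N8 and N1. At 2% of the stretch of the path in which the bonds change, the electronic energy at B3LYP-D3(BJ)/def2-SVP in the gas phase is 11.0 kcal/mol above the complex of the two partners, with C6-C4 at 2.55 Å (bond order 0.07), N8-N1 at 2.62 Å (0.04).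

Where does the transition state lie? The transition state comes at 46% of the stretch of the path in which the bonds change.

How high is that point? The climb comes out as a barrier that comes to 22.9 kcal/mol in electronic energy above the complex of the two partners at B3LYP-D3(BJ)/def2-SVP in the gas phase. Beside it I put a barrier that comes to 26.9 kcal/mol in electronic energy above the complex of the two partners at ωB97M-V/def2-TZVP//B3LYP-D3(BJ)/def2-SVP in the gas phase.

Is this transition state early or late? Early or late is judged here by the bond orders: on average the two forming bonds have come 39% of their way at the transition state (early under 40%, late over 60%), which makes it early; the place on the way, in per cent of the stretch, is a second measure.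

Do C6-C4 and N8-N1 change together, or one after the other? Along the path C6-C4 changes before N8-N1. I pin that down bond by bond. C6-C4 is half changed at 46% of the stretch of the path in which the bonds change, and N8-N1 is half changed at 65% of that stretch.

Which of the two has come further at the transition state? C6-C4 is further along than N8-N1 at the transition state. The path runs in one stage.

I turn again to C6-C4 and N8-N1. At 97% of the stretch of the path in which the bonds change, the electronic energy at B3LYP-D3(BJ)/def2-SVP in the gas phase is 9.8 kcal/mol above the complex of the two partners, with C6-C4 at 1.53 Å (bond order 0.92), N8-N1 at 1.60 Å (0.87).

The point at 97% of that stretch is not the path's end: its energy stands 2.5 kcal/mol above the minimum at the product end of the path. The calculation gives a 7.3 kcal/mol reaction energy in electronic energy between the minima at the two ends of the path at B3LYP-D3(BJ)/def2-SVP in the gas phase.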